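`CC(C)[N:1]=[N+:9]=[N-:6].N#CC[CH:3]=[CH2:5]`

A ring of five atoms carries all the bond changes here: N1, N9 and N6 of `CC(C)[N:1]=[N+:9]=[N-:6]`, and C3 and C5 of `N#CC[CH:3]=[CH2:5]`. In the first molecule, N1 bears the isopropyl group, N9 carries the formal positive charge and N6 is the terminal nitrogen, with the formal negative charge. In the second, C3 bears the cyanomethyl group and C5 is the methylene end of the double bond. The chain of three nitrogens has two ends and the double bond has two ends, so the molecules can join in two ways.

Which bonds does each way make? On the substituted carbon at substituted nitrogen path, drawn as `CC(C)[N:1]=[N+:9]=[N-:6].N#CC[CH:3]=[CH2:5]>>CC(C)[N:1]1[N:9]=[N:6][CH2:5][C@@H:3]1CC#N`, N1-C3 forms and N6-C5 forms. On the substituted carbon at terminal nitrogen path, drawn as `CC(C)[N:1]=[N+:9]=[N-:6].N#CC[CH:3]=[CH2:5]>>CC(C)[N:1]1[N:9]=[N:6][C@@H:3](CC#N)[CH2:5]1`, N1-C5 forms and N6-C3 forms. On either path, C3-C5 drops to a single bond and N1-N9 drops to a single bond.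

Where do the two products differ? In `CC(C)[N:1]1[N:9]=[N:6][CH2:5][C@@H:3]1CC#N` the ring carbon with the cyanomethyl group is bonded to N1. In `CC(C)[N:1]1[CH2:5][C@H:3](CC#N)[N:6]=[N:9]1` that carbon is bonded to N6, and the methylene carbon is bonded to N1. Each ring holds three nitrogens in a row and two carbons.

What do the two saddle points look like, and how high does each stand? Take the path to the substituted nitrogen. Its optimised transition state has N1-C3 at 2.13 Å and N6-C5 at 2.12 Å at the transition state of the substituted carbon at substituted nitrogen path. To measure progress along a bond, we need a scale: by bond order is meant the Wiberg bond order in the IAO basis, at B3LYP-D3(BJ)/def2-SVP. On that scale, N1-C3 has covered 35% of the way to its product bond order at the transition state of the substituted carbon at substituted nitrogen path, and N6-C5 has covered 39% of the way to its product bond order.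

The path to the terminal nitrogen comes next. Its optimised structure has N1-C5 at 2.11 Å and N6-C3 at 2.16 Å at the transition state of the substituted carbon at terminal nitrogen path. For the progress of these two bonds, N1-C5 has covered 36% of the way to its product bond order, and N6-C3 has covered 36% of the way to its product bond order.

How high are the two barriers above the common zero of the separated molecules? Energies enter here, and what follows is electronic energy at ωB97M-V/def2-TZVP on geometries from B3LYP-D3(BJ)/def2-SVP in the gas phase, with each barrier counted from the separated molecules, wherever nothing else is named. For the two paths, the barrier in electronic energy above the separated molecules at ωB97M-V/def2-TZVP//B3LYP-D3(BJ)/def2-SVP in the gas phase on the substituted carbon at terminal nitrogen path, 17.4 kcal/mol, and that on the substituted carbon at substituted nitrogen path, 17.9 kcal/mol, are about the same. Put as a single gap, the barrier in electronic energy above the separated molecules at ωB97M-V/def2-TZVP//B3LYP-D3(BJ)/def2-SVP in the gas phase of the substituted carbon at substituted nitrogen path and that of the substituted carbon at terminal nitrogen path lie 0.5 kcal/mol apart, which counts as about the same.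

Can the barriers tell the two paths apart? The substituted carbon at terminal nitrogen path and the substituted carbon at substituted nitrogen path lie too close to name a winner.

Where does each saddle point stand along its path? The transition state is early in both paths.

How do the two new bonds compare within each structure? For the path to the substituted nitrogen, N1-C3 at the transition state of the substituted carbon at substituted nitrogen path, 2.13 Å, and N6-C5, 2.12 Å, are about the same, and N6-C5 and N1-C3 are about equally far along at the transition state of the substituted carbon at substituted nitrogen path. For the path to the terminal nitrogen, N6-C3 at the transition state of the substituted carbon at terminal nitrogen path, 2.16 Å, is longer than N1-C5, 2.11 Å, while N1-C5 and N6-C3 are about equally far along at the transition state of the substituted carbon at terminal nitrogen path.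

What about the two products as ends of the reaction? The reaction energy in electronic energy between the separate, relaxed molecules of the two sides at ωB97M-V/def2-TZVP//B3LYP-D3(BJ)/def2-SVP in the gas phase on the substituted carbon at terminal nitrogen path, -31.3 kcal/mol, is lower than that on the substituted carbon at substituted nitrogen path, -30.0 kcal/mol.

And what do the barriers come to at the level of the geometries themselves? The barrier in electronic energy above the separated molecules at B3LYP-D3(BJ)/def2-SVP in the gas phase on the substituted carbon at terminal nitrogen path, 10.7 kcal/mol, and that on the substituted carbon at substituted nitrogen path, 11.7 kcal/mol, are about the same.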